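`C[Si](C)(C)O[C:7]1=[C:9](C)[CH2:8][CH:5]=[CH:2][CH2:4]1`

Take H4-H8, C4-H4 and C8-H8, the bonds to be made and broken in `C[Si](C)(C)O[C:7]1=[C:9](C)[CH2:8][CH:5]=[CH:2][CH2:4]1>>C[Si](C)(C)O[c:7]1[c:9](C)[cH:8][cH:5][cH:2][cH:4]1.[H][H]`. As drawn, from left to right, this step is a loss of dihydrogen from a cyclohexa-1,4-diene to an arene.

Look at the reactant, `C[C:9]1=[C:7](O[Si](C)(C)C)[CH2:4][CH:2]=[CH:5][CH2:8]1`. It is a six-membered carbon ring, and you walk round it as C7, C9, C8, C5, C2, C4 and back to C7. Where are the double bonds? As drawn, they are C7-C9 and C5-C2. Where are the hydrogens that react? H4 stands on C4 and H8 on C8, and each of these two ring carbons carries a second hydrogen that stays on it. Go from C4 to C8 either way round the ring and you pass two atoms: C7 and C9 on one side, C2 and C5 on the other.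

What else stands at the reacting atoms? C7 bears an oxygen, and that oxygen carries a trimethylsilyl group. C9 bears a methyl group. C2 and C5 bear one hydrogen each.

Now the changes. H4-H8 is the one bond that forms, and it joins two hydrogens that start on different carbons. C4-H4 and C8-H8 break. Four ring bonds drawn single in the reactant, C4-C7, C4-C2, C9-C8 and C8-C5, gain double-bond character. C7-C9 and C5-C2 are drawn double in the reactant and stand as bonds of the arene ring in the product.

What is new on the right? The product `C[c:9]1[cH:8][cH:5][cH:2][cH:4][c:7]1O[Si](C)(C)C` has an arene ring, in which C4 and C8 bear one hydrogen each, and beside it stands dihydrogen, `[H][H]`.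

Counted from the reactant at its lowest located minimum; in this class one molecule passes through the saddle point; all at B3LYP-D3(BJ)/def2-SVP in the gas phase, the geometries and harmonic frequencies too. Vibrations keep half a quantum each even at absolute zero: the zero-point energy; its change on the way to the saddle point goes into the barrier. In electronic energy 47.5 kcal/mol, with zero-point energy 43.0 kcal/mol: this reaction's correction comes to -4.5 kcal/mol. In the 74 reactions counted for this class the median correction is -4.6 kcal/mol, four in five from -5.0 kcal/mol to -4.4 kcal/mol. Among these reactions a correction of -4.6 kcal/mol brought the electronic barrier to the one with zero-point energy, within a margin of 0.4 kcal/mol, in at least four cases in five. What the median correction gives here, 42.9 kcal/mol, misses the computed 43.0 kcal/mol by 0.1 kcal/mol: inside the margin.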